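`[CH:7]#[N+:4][CH2-:3].COC(=O)OC[C:5]#[CH:9]>>COC(=O)OC[C:5]1=[CH:9][CH2:3][N:4]=[CH:7]1`

`[CH:7]#[N+:4][CH2-:3].c1ccc(CC[C:5]#[CH:9])cc1>>c1ccc(CC[C:5]2=[CH:9][CH2:3][N:4]=[CH:7]2)cc1`

Each of the two reactions drawn here, read from left to right, is a 1,3-dipolar cycloaddition of a nitrile ylide to an alkyne.

One group separates the two drawings: the methoxycarbonyloxy member has a methoxycarbonyloxy group where the benzyl member has a benzyl group. One partner is the same small molecule in both reactions, the nitrile ylide, a three-atom chain made of C7, which bears one hydrogen, the positively charged nitrogen N4, and the negatively charged methylene carbon C3. The other partner is a terminal alkyne, with C9 as its end carbon, bearing hydrogen, and C5 as its inner carbon. Two bonds form, C7-C5 and C3-C9, and no bond breaks as drawn. C5-C9 and N4-C7 each drop to a double bond. The changed group stands on the methylene carbon bonded to C5, one atom away from an atom that gains a bond. In the methoxycarbonyloxy member, that methylene is bonded to an oxygen of the group, and the group's carbonyl carbon bears a methoxy group. In the benzyl member, it is bonded to a second methylene, which bears a phenyl ring. Each product is a five-membered ring of C5, C9, C3, N4 and C7, with a carbon-nitrogen double bond in the ring and the substituted methylene on C5.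

Which barrier is the lower is said only for gaps over 1.0 kcal/mol; the two barriers have the same kind of zero: the separated molecules; each structure is optimised at B3LYP-D3(BJ)/def2-SVP, and the harmonic frequencies are computed on it at the same level; the level B3LYP-D3(BJ)/def2-SVP and the gas phase apply to every barrier here; 298.15 K and 1 atm, ideal gas, are the conditions of the free energies; at the saddle point the two molecules move as one: of two molecules' translation and rotation only one molecule's is left, and the free energy counts that loss where the electronic energy does not.

The barriers in electronic energy are 3.6 kcal/mol for the methoxycarbonyloxy member and 5.4 kcal/mol for the benzyl member; between the two lies a gap of 1.8 kcal/mol, the methoxycarbonyloxy member being the lower.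

In free energy the barrier is 16.1 kcal/mol for the methoxycarbonyloxy member and 18.8 kcal/mol for the benzyl member; between the two lies a gap of 2.7 kcal/mol, the methoxycarbonyloxy member being the lower.

Between electronic energy and free energy the two barriers move by +12.5 kcal/mol (the methoxycarbonyloxy member) and +13.4 kcal/mol (the benzyl member); with its sign, as the benzyl member's barrier less the methoxycarbonyloxy member's, the gap reads +1.8 kcal/mol and then +2.7 kcal/mol: a move of 0.9 kcal/mol.

Over 164 counted pairs, made of 191 reactions of this class, a single barrier moves by a median of 12.4 kcal/mol, the gap of a pair by a median of 0.5 kcal/mol, signs left aside; eight of ten gaps stay within 1.1 kcal/mol; of the 113 pairs whose gap is called in electronic energy, the order in free energy is the same in 100, the reverse in 1 and too close to call in 12; this pair is among those counted.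

If a further pair of this class is in question, the gap in electronic energy stands for the gap in free energy, give or take 1.1 kcal/mol in eight cases of ten; a barrier by itself moves by 12.4 kcal/mol in the median, at least twice as far as a gap (0.5 kcal/mol); these numbers leave aside how near the harmonic treatment comes to the truth.

For this pair the gap's move is 0.9 kcal/mol: within the 1.1 kcal/mol that covers eight cases of ten; and the order stands: the lower barrier is the methoxycarbonyloxy member's in electronic energy and in free energy.

How often such an estimate holds was counted on some computed cases of the class; for further cases it may hold less often.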